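`C[C:1]#[N+:9][CH2-:7].C[C:4](C)=[CH:2]OC(F)(F)F`

Bonds to watch: C1-C2 and C7-C4, as drawn in `C[C:1]#[N+:9][CH2-:7].C[C:4](C)=[CH:2]OC(F)(F)F>>C[C:1]1=[N:9][CH2:7][C:4](C)(C)[C@@H:2]1OC(F)(F)F`. Both are new bonds, C2-C4 drops to a single bond, and C1-N9 drops from a triple to a double bond. The product `CC1=NCC(C)(C)[C@@H]1OC(F)(F)F` holds a five-membered ring.

The one change sits in the molecule that brings C1. The methyl member has a methyl group on C1, in `[CH2-:7][N+:9]#[C:1]C`. The hydrogen member has a hydrogen there, in `[CH:1]#[N+:9][CH2-:7]`. The other molecule, `CC(C)=COC(F)(F)F`, is common to both, and nothing else differs. The changed group therefore stands directly on an atom that gets a new bond. C7, the other bonding end, is joined to C1 through N9.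

What does the change do to the barrier? Does the C1-C2 distance at the transition state respond, or the C7-C4 distance, or both? How do the charges on C1 and C7 compare?

Unless something else is named, barriers are counted from the separated molecules and given in electronic energy, in the gas phase, at ωB97M-V/def2-TZVP//B3LYP-D3(BJ)/def2-SVP. In the calculation, from the hydrogen member to the methyl member the barrier in electronic energy above the separated molecules at ωB97M-V/def2-TZVP//B3LYP-D3(BJ)/def2-SVP in the gas phase goes down by 2.3 kcal/mol, from 11.9 kcal/mol to 9.6 kcal/mol.

Now the two transition states, bond by bond. The bond orders are of Wiberg's kind, in the IAO basis and the charges are IAO charges, at B3LYP-D3(BJ)/def2-SVP. Start at C1-C2, the bond on the changed atom, and take the charges on C2 and C4 there too: the two members are about the same in the C1-C2 distance, the charge on C2 and the charge on C4, all at the transition state. Then C7-C4, the other new bond: C7-C4 at the transition state of the hydrogen member, 2.45 Å, is shorter than that bond at the transition state of the methyl member, 2.55 Å. Each member also has its own pair of distances to set against one another: C7-C4 at the transition state of the hydrogen member, 2.45 Å, is longer than C1-C2, 2.36 Å, and C7-C4 at the transition state of the methyl member, 2.55 Å, is longer than C1-C2, 2.35 Å. How far has each bond come in its own structure? C1-C2 and C7-C4 are about equally far along at the transition state of the hydrogen member, and C1-C2 and C7-C4 are about equally far along at the transition state of the methyl member. As for the place on the path, the transition state is early in both members.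

Charges next, on the two ends of the molecule that carries the change. C1 holds the changed group itself, and there the charge on C1 at the transition state of the hydrogen member, -0.09 e, is more negative than that at the transition state of the methyl member, 0.08 e. Over on the methylene end, the charge on C7 at the transition state of the methyl member, -0.27 e, is more negative than that at the transition state of the hydrogen member, -0.23 e.

Where does the step end? For the finished ring, the calculation has it that the reaction energy in electronic energy between the separate, relaxed molecules of the two sides at ωB97M-V/def2-TZVP//B3LYP-D3(BJ)/def2-SVP in the gas phase for the hydrogen member, -73.6 kcal/mol, is higher than that for the methyl member, -76.8 kcal/mol.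

And the C7-C4 distance at the transition state, set beside the barrier?

In this pair the lower barrier in electronic energy above the separated molecules at ωB97M-V/def2-TZVP//B3LYP-D3(BJ)/def2-SVP in the gas phase goes with the longer C7-C4 distance at the transition state.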